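The bonds to make and to break can be read from `O=[C:8]=[NH:10].C=[CH:5][CH:6]([OH:9])[NH:3]C>>C=[CH:5][C:8](=O)[NH2:10].C[NH:3][CH:6]=[O:9]`. C8-C5 forms and N10-H9 forms; C6-C5 breaks and O9-H9 breaks. Two further changes can be seen in the drawing: C6-O9 rises to a double bond, and C8-N10 drops to a single bond. The vinyl group passes from C6 to C8, and H9 passes from O9 to N10.

In what shape do these atoms meet? At the saddle point, six of the seven named atoms form a ring: C5, C6, O9, H9, N10 and C8. N3-C6, a bond that changes, lies outside it.

Where do the structures come from? The saddle point and the minima on both sides were optimised at B3LYP-D3(BJ)/def2-SVP in the gas phase, and every other level here is a single point on those geometries.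

How high does the saddle point stand at the geometry's own level? Energies are given in electronic energy at B3LYP-D3(BJ)/def2-SVP in the gas phase, unless something else is named, and a barrier is counted from the separated molecules. For this step the calculation arrives at a 34.3 kcal/mol barrier in electronic energy above the separated molecules at B3LYP-D3(BJ)/def2-SVP in the gas phase. And what does the whole change from reactants to products come to? The step carries a reaction energy in electronic energy between the separate, relaxed molecules of the two sides at B3LYP-D3(BJ)/def2-SVP in the gas phase that comes to -25.0 kcal/mol.

What part does the dispersion term play in this barrier? At B3LYP-D3(BJ)/def2-SVP, in electronic energy, the D3(BJ) dispersion term lowers the barrier, counted from the separated molecules, by 6.6 kcal/mol. With that term gone, the calculation reaches a 41.0 kcal/mol barrier in electronic energy above the separated molecules at B3LYP/def2-SVP//B3LYP-D3(BJ)/def2-SVP in the gas phase. The same single points yield a reaction energy in electronic energy between the separate, relaxed molecules of the two sides at B3LYP/def2-SVP//B3LYP-D3(BJ)/def2-SVP in the gas phase that comes to -25.8 kcal/mol.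

A further single point remains on the same geometries. How high does the saddle point stand there, and what reaction energy goes with it? This single point places the step at a 46.2 kcal/mol barrier in electronic energy above the separated molecules at ωB97M-V/def2-TZVP//B3LYP-D3(BJ)/def2-SVP in the gas phase. Beside it stands a reaction energy in electronic energy between the separate, relaxed molecules of the two sides at ωB97M-V/def2-TZVP//B3LYP-D3(BJ)/def2-SVP in the gas phase that comes to -20.9 kcal/mol. Which shift separates this level from the geometry's own? In electronic energy in the gas phase, the change from B3LYP-D3(BJ)/def2-SVP to ωB97M-V/def2-TZVP//B3LYP-D3(BJ)/def2-SVP raises the barrier, counted from the separated molecules, by 11.9 kcal/mol.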